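`Cl[c:8]1nc[cH:3][n:5][n:9]1.COC(C[C:7]#[CH:2])OC`

Two bonds have to form, C8-C7 and C3-C2, and two have to break, C8-N9 and N5-C3, and we write them all into one line on the board: `Cl[c:8]1nc[cH:3][n:5][n:9]1.COC(C[C:7]#[CH:2])OC>>COC(C[c:7]1[c:8](Cl)nc[cH:3][cH:2]1)OC.[N:5]#[N:9]`.

Let us read the structures slowly. `Cl[c:8]1nc[cH:3][n:5][n:9]1` is a six-membered ring with three nitrogens. C8 carries the chlorine and is bonded to N9, N9 is bonded to N5, and N5 is bonded to C3. Going round from C8 to C3 the other way, we pass the third nitrogen and a ring carbon. In `[CH:2]#[C:7]CC(OC)OC` the triple bond runs between C7 and C2: C2 is the terminal carbon with its hydrogen, and C7 carries a methylene group that leads to the carbon with the two methoxy groups. So C8 has to take up C7, and C3 has to take up C2. `COC(C[c:7]1[cH:2][cH:3]cn[c:8]1Cl)OC` is a six-membered ring with one nitrogen. It holds C7, C8, C3 and C2, with the chlorine still on C8 and the side chain still on C7. N5 and N9 leave as `N#N`.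

The step drawn here, read from left to right, is a Diels-Alder reaction of a triazine or pyridazine with an alkyne in which dinitrogen leaves in the same kinetic step. From the saddle point the path followed at this level leads down to the aromatic ring and dinitrogen and passes the bicyclic adduct's geometry without stopping at a minimum.

What we want to know is where on the way the transition state stands, and in what order the four bonds move. We take these in turn. For what comes now, the level is B3LYP-D3(BJ)/def2-SVP in the gas phase, the energies are given in electronic energy and a barrier is counted from the complex of the two partners, unless something else is named, and the bond orders are of Wiberg's kind, in the IAO basis.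

Where does the transition state lie? The transition state comes at 17% of the stretch of the path in which the bonds change. The climb to it comes out as a barrier that comes to 26.7 kcal/mol above the complex of the two partners, in electronic energy at B3LYP-D3(BJ)/def2-SVP in the gas phase. Beside it stands a barrier that comes to 28.7 kcal/mol above the complex of the two partners, in electronic energy at ωB97M-V/def2-TZVP//B3LYP-D3(BJ)/def2-SVP in the gas phase.

How far have the bond changes come there? Judged by how far the bond changes have come at the transition state, 20% on average (under 40% early, over 60% late), the transition state is early; the per cent of the stretch says where it lies on the way, which is another measure.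

And how do C3-C2 and C8-N9 stand against each other at that saddle point? At the transition state, C8-N9 is less advanced than C3-C2.

Now we keep our eyes on C3 and C2: the point at 25% of the stretch of the path in which the bonds change has an electronic energy at B3LYP-D3(BJ)/def2-SVP in the gas phase of 22.5 kcal/mol above the complex of the two partners, with 2.21 Å for C8-C7 (bond order 0.44), 1.86 Å for C3-C2 (0.64), 1.40 Å for C8-N9 (1.14), 1.42 Å for N5-C3 (1.11).

Do the bonds change together or one after the other? Along the path C8-N9 lags behind C3-C2.

And the two bonds that break, C8-N9 and N5-C3? Along the path N5-C3 and C8-N9 change together.

The path runs in two stages through a single transition state, with no minimum between them. We mark two places on the board: C3-C2 is half changed at 27% of the stretch of the path in which the bonds change, and C8-N9 is half changed at 66% of that stretch.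

Now we watch C8-N9 and N5-C3: the point at 99% of the stretch of the path in which the bonds change has an electronic energy at B3LYP-D3(BJ)/def2-SVP in the gas phase of 64.2 kcal/mol below the complex of the two partners, with 1.43 Å for C8-C7 (bond order 1.26), 1.41 Å for C3-C2 (1.36), 2.27 Å for C8-N9 (0.09), 2.29 Å for N5-C3 (0.09).

The point at 99% of that stretch is not the path's end: its energy stands 33.9 kcal/mol above the minimum at the product end of the path. Over the whole path the calculation gives a reaction energy that comes to -98.1 kcal/mol between the minima at the two ends of the path, in electronic energy at B3LYP-D3(BJ)/def2-SVP in the gas phase.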